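In `CCOC(=O)C[CH2:3][C@H:9](C)[O:4][C:2](=[S:6])SC`, C9 carries a methyl group and O4, and O4 links C9 to C2. C2 bears a methylthio group and the thiocarbonyl sulfur S6. The neighbouring carbon C3 carries H3 and the chain that ends in the ethyl ester group. Drawn in full, the step is `CCOC(=O)C[CH2:3][C@H:9](C)[O:4][C:2](SC)=[S:6]>>CCOC(=O)C/[CH:3]=[CH:9]\C.CS[C:2](=[O:4])[SH:6]`. The step drawn here, read from left to right, is a Chugaev elimination. H3-S6 forms, H3-C3 and C9-O4 break, C3-C9 rises to a double bond, O4-C2 rises to a double bond and C2-S6 drops to a single bond. At the transition state the reacting atoms H3, S6, C2, O4, C9 and C3 form a ring of six atoms.

From the structures one would expect a soft, weakly basic S6 to need a close approach before H3 begins to move. The forecaster reasoned that C9-O4 would lengthen more slowly and finish later. The forecaster expected H3-S6 to change before C9-O4. The transition state should be central, with C9-O4 stretched and still present. The forecaster expected a single concerted stage with no intermediate because the fragments would stay joined in one ring. The forecaster reasoned that the ester group would be too remote to activate or hinder the loss of H3. It thought that the methyl group on C9 would lower the cost a little.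

Energies are given in electronic energy at B3LYP-D3(BJ)/def2-SVP in the gas phase and a barrier is counted from the minimum at the reactant end of the path, unless something else is named. For the bonds, by bond order is meant the Wiberg bond order in the IAO basis, by charge the IAO charge. On the climb, attention goes to C9-O4, H3-C3 and H3-S6: the point at 23% of the stretch of the path in which the bonds change has an electronic energy at B3LYP-D3(BJ)/def2-SVP in the gas phase of 21.7 kcal/mol above the minimum at the reactant end of the path, with 2.17 Å for H3-S6 (bond order 0.07), 1.11 Å for H3-C3 (0.84), 1.82 Å for C9-O4 (0.62).

Where does the transition state lie? The transition state is reached at 58% of the stretch of the path in which the bonds change. As to its position in terms of bond change, the blind forecast that the transition state would be central holds: judged by how far the bond changes have come at the transition state, 46% on average (under 40% early, over 60% late), the transition state is central; the per cent of the stretch says where it lies on the way, which is another measure. The climb to this saddle point comes out as a 32.9 kcal/mol barrier at ωB97M-V/def2-TZVP//B3LYP-D3(BJ)/def2-SVP in the gas phase, in electronic energy, above the minimum at the reactant end of the path. The path's own value is a 28.7 kcal/mol barrier at B3LYP-D3(BJ)/def2-SVP in the gas phase, in electronic energy, above the minimum at the reactant end of the path. The blind forecast of 33.0 kcal/mol for the barrier in electronic energy above the minimum at the reactant end of the path at B3LYP-D3(BJ)/def2-SVP in the gas phase was 4.3 kcal/mol too high.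

Do the bonds change together or one after the other? The blind forecast that H3-S6 would change before C9-O4 along the path does not hold: along the path C9-O4 changes before H3-S6. Along the stretch, C9-O4 reaches half of its change at 42% of the stretch of the path in which the bonds change, and H3-S6 reaches half of its change at 67% of that stretch. For the carbon end of the hydrogen transfer, along the path H3-C3 lags behind C9-O4. How many stages does the path have? The blind forecast that the path would run in one stage holds: the path runs in one stage.

Beyond the transition state, H3-S6 is the bond to look at: the point at 97% of the stretch of the path in which the bonds change has an electronic energy at B3LYP-D3(BJ)/def2-SVP in the gas phase of 17.2 kcal/mol above the minimum at the reactant end of the path, with 1.37 Å for H3-S6 (bond order 0.87), 1.88 Å for H3-C3 (0.08), 2.42 Å for C9-O4 (0.03). The point at 97% of that stretch is not the path's end: its energy stands 11.5 kcal/mol above the minimum at the product end of the path. The step has a reaction energy of 5.7 kcal/mol at B3LYP-D3(BJ)/def2-SVP in the gas phase, in electronic energy, between the minima at the two ends of the path.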